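`F[C:6]1=[CH:8][CH2:1][C:5](=[O:2])[CH2:7]1`

What becomes of the two ring bonds to C5 when `[O:2]=[C:5]1[CH2:1][CH:8]=[C:6](F)[CH2:7]1` gives up carbon monoxide, and how hard is that step?

Let us start with what the forecaster could see, and what it could not. It had the drawing, and anyone can read a good deal from that. The drawing shows a five-membered ring with one fluorine on it. Inside that ring, C5 carries O2 as a carbonyl group and sits between the methylene carbons C1 and C7. The fluorine stands on C6, and C6 is joined to C8 by a double bond. The forecaster also had the list of bonds that change. C1-C5 and C7-C5 break, and C5-O2 rises to a triple bond as carbon monoxide leaves. In the four carbons left behind, C1-C8 rises to a double bond, C6-C7 rises to a double bond and C8-C6 drops to a single bond. What it lacked was any energy or distance from the calculation.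

So it had to reason from the drawing alone. The forecaster thought the cost would lie in breaking two carbon-carbon bonds. It expected the repayment to come from the conjugated diene and from the strong triple bond of carbon monoxide. The forecaster reasoned that both bonds to C5 would have to stretch a good way before any of that repayment became available. From this the forecaster inferred a figure for the barrier. It concluded that the transition state should sit midway along the path. It expected each bond to C5 to be clearly stretched there yet short of separation.

Now let us follow the calculation along the path, beginning with the geometry. The optimised ring has C1-C5 at 1.54 Å at the reactant end of the path and C7-C5 at 1.54 Å. The saddle point that leads out of this ring is a true one, with a single imaginary frequency of 510i cm-1. Of the stretching of the two breaking bonds in the imaginary mode, C1-C5 makes up 54%, and of the stretching of the two breaking bonds in the imaginary mode, C7-C5 makes up 46%.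

Look at each bond in turn in that structure. On one side of C5, the saddle point has C1-C5 at 2.08 Å at the transition state. The forecast of 2.18 Å for C1-C5 was 0.10 Å too long, which counts as a hit. On the other side of C5, the structure has C7-C5 at 2.16 Å. The forecast of 2.27 Å for C7-C5 was 0.11 Å too long, which counts as a hit.

How much does it cost to reach that geometry? The level is ωB97M-V/def2-TZVP//B3LYP-D3(BJ)/def2-SVP in the gas phase and the energies are given in electronic energy, unless something else is named; a barrier is counted from the reactant at its lowest located minimum. Starting from the ring, with the saddle point and the minima on both sides kept as optimised at B3LYP-D3(BJ)/def2-SVP, the barrier in electronic energy above the reactant at its lowest located minimum in the gas phase comes to 52.7 kcal/mol at B3LYP-D3(BJ)/def2-SVP, 54.4 kcal/mol at M06-2X/6-31G(d), 53.0 kcal/mol at M06-2X/def2-TZVP, 60.0 kcal/mol at PBE0-D3(BJ)/def2-SVP and 55.3 kcal/mol at ωB97M-V/def2-TZVP. The blind forecast of 49.0 kcal/mol for the barrier in electronic energy above the reactant at its lowest located minimum at ωB97M-V/def2-TZVP//B3LYP-D3(BJ)/def2-SVP in the gas phase was 6.3 kcal/mol too low.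

On the far side of the saddle point stand carbon monoxide and the diene `C=CC(=C)F`, with a reaction energy in electronic energy between the separate, relaxed molecules of the two sides at ωB97M-V/def2-TZVP//B3LYP-D3(BJ)/def2-SVP in the gas phase that comes to 21.9 kcal/mol.

That leaves your question about the two bonds, so let us look at how far the whole change has come at the saddle point. The charges are IAO charges and the bond orders are of Wiberg's kind, in the IAO basis, at B3LYP-D3(BJ)/def2-SVP. The two bonds that break show C1-C5 with a bond order of 0.44 at the transition state and C7-C5 with a bond order of 0.40. The departing carbonyl shows C5-O2 with a bond order of 2.26. Along the carbon chain we find C1-C8 with a bond order of 1.40, C6-C7 with a bond order of 1.39 and C8-C6 with a bond order of 1.39. The atom that leaves, C5, carries 0.40 e on C5 at the reactant end of the path, set against 0.21 e on C5 at the transition state.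

The path has a single stage. C1-C5 has covered 55% of the way to its product bond order at the transition state, and C7-C5 has covered 59% of the way to its product bond order. At the transition state, C7-C5 and C1-C5 are about equally far along. On average the two breaking bonds stand at 57% of their change in bond order at the transition state. As for the place of the saddle point along the path, the blind forecast that the transition state would be central holds: the transition state is central.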